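Which bonds change when the nitrone and the alkyne of this step combine, and what barrier does the step have? The groups at the reacting atoms are read off the reaction as drawn, `C/[N+:2]([O-:5])=[CH:9]/C1CC1.COC(=O)[C:1]#[C:6]C(F)(F)F>>COC(=O)[C:1]1=[C:6](C(F)(F)F)[O:5][N:2](C)[C@H:9]1C1CC1`. The step drawn here, read from left to right, is a 1,3-dipolar cycloaddition of a nitrone to an alkyne.

The nitrone is a three-atom chain of C9, N2 and O5. N2 carries a methyl group and the formal positive charge, O5 carries the formal negative charge, and C9 carries one hydrogen and a cyclopropyl group. C9 and N2 are joined by a double bond. The alkyne contributes two reacting atoms, C1 and C6, joined by a triple bond, with one substituent on each. C1 carries the methyl ester group, attached through its carbonyl carbon, and C6 carries the trifluoromethyl group.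

Two bonds form in this step, and each joins an end of the nitrone chain to an end of the alkyne. C9-C1 forms between the carbon bearing the cyclopropyl group and the carbon bearing the ester group. O5-C6 forms between the oxygen and the carbon bearing the trifluoromethyl group. In the same step, C9-N2 drops to a single bond and the triple bond C1-C6 drops to a double bond.

The product holds a new five-membered ring of C1, C6, O5, N2 and C9, and it carries no formal charges. C9 is now a drawn stereocentre with four different neighbours, O5 links N2 to C6, and the ester and trifluoromethyl groups sit on the two carbons of the ring's double bond.

Geometries from B3LYP-D3(BJ)/def2-SVP; on them electronic energies in the gas phase, barriers from the complex of the two partners. The two molecules first bind to a complex that lies 8.6 kcal/mol below them at M06-2X/def2-TZVP; from the separated molecules the saddle point stands at 1.8 kcal/mol: the barriers here count from the complex, where the climb starts. Between M06-2X/def2-TZVP and ωB97M-V/def2-TZVP this step's barrier moves by -1.3 kcal/mol: from 10.4 kcal/mol to 9.1 kcal/mol. Over 230 steps of the class, computed alike, that change has a median of -1.2 kcal/mol; its middle eight tenths run from -1.7 kcal/mol to -0.7 kcal/mol: this step lies inside that span. A next step of this class computed alike: its barrier at M06-2X/def2-TZVP plus the class's median, give or take 0.5 kcal/mol, is what to expect at ωB97M-V/def2-TZVP: it held in eight of ten or more of these steps. On this step itself 10.4 kcal/mol with the median added gives 9.2 kcal/mol, 0.1 kcal/mol from the 9.1 kcal/mol at ωB97M-V/def2-TZVP: within that allowance; without the median added the miss is 1.3 kcal/mol; this step is one of the 230 steps counted.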